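`C[O:5][C@@:7]1(C[N+](=O)[O-])[N:2]=[N:4]1`

Two bonds have to break, C7-N2 and C7-N4, in the reaction drawn as `C[O:5][C@@:7]1(C[N+](=O)[O-])[N:2]=[N:4]1>>C[O:5][C:7]C[N+](=O)[O-].[N:2]#[N:4]`. As drawn, from left to right, this step is a loss of dinitrogen from a diazirine to a carbene.

The diazirine is `C[O:5][C@@:7]1(C[N+](=O)[O-])[N:2]=[N:4]1`. Its ring has three atoms: C7, N2 and N4. N2 and N4 are drawn with a double bond between them, and each of these two nitrogens has one single bond to C7 as its other bond. C7 is the one carbon of the ring, and it carries no hydrogen. Outside the ring, C7 bears two groups. One is a methoxy group, attached through O5, with a methyl group on the far side of that oxygen. The other is a methylene carbon that carries a nitro group. The nitrogen of the nitro group is drawn with a formal positive charge and one of its oxygens with a formal negative charge, and these two charges cancel, leaving the molecule neutral overall. The methylene carbon and the nitro group carry no labels, and their bonds are drawn the same on both sides of the arrow.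

No bond is drawn as forming between separate atoms in this step. C7-N2 breaks and C7-N4 breaks in the same step, so the ring opens at C7 and is gone. N2-N4 rises to a triple bond, and these two atoms end as `N#N`, a neutral molecule of two atoms. The carbene is `C[O:5][C:7]C[N+](=O)[O-]`: the neighbours of C7 are now O5 and the methylene carbon, and C7 is drawn with no formal charge.

Both barriers count from the reactant at its lowest located minimum, at B3LYP-D3(BJ)/def2-SVP in the gas phase, with geometries and harmonic frequencies of that level; in this class one molecule passes through the saddle point. The energy that vibrations keep at absolute zero, the zero-point energy, differs between starting point and saddle point: that difference is added. This reaction's barrier: 26.1 kcal/mol in electronic energy, 24.2 kcal/mol with zero-point energy; the correction is -1.9 kcal/mol. In the 53 reactions counted for this class the median correction is -2.0 kcal/mol, four in five from -2.4 kcal/mol to -1.7 kcal/mol. For a further reaction of the class: its electronic barrier less 2.0 kcal/mol, margin 0.4 kcal/mol: enough in at least four of five counted reactions. Here: 26.1 kcal/mol less 2.0 kcal/mol leaves 24.1 kcal/mol, against 24.2 kcal/mol computed: 0.1 kcal/mol apart, inside the margin.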